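Which bonds change when this hydroxy-substituted lactam turns into an aziridine that carries a ketene, and how high is the barrier of that step? The reaction `O[C:9]1=[C:2](O)C[NH:1][C:4]1=[O:8]>>O[C:9](=[C:4]=[O:8])[C:2]1(O)C[NH:1]1` starts with a hydroxy group on each of C2 and C9, the carbonyl oxygen O8 on C4, a hydrogen on N1 and a methylene between N1 and C2. The steps classed with this one are steps that start from one molecule, taken from two public data sets and computed anew; they share one pattern of bonds with it: a carbon-nitrogen bond forms, a carbon-nitrogen bond breaks, a carbon-carbon single bond becomes a double bond and a carbon-carbon double bond becomes a single bond. The class takes in which changing bonds share an atom and leaves out all else in a structure; in size the members go up to 9 non-hydrogen atoms. The reactant is a five-membered lactam whose ring also holds an enediol unit, with C9 and C2 as its two carbons. N1-C2 forms, joining the nitrogen to the enediol carbon that carries the methylene. N1-C4 breaks, which opens the lactam at its amide link. C9-C2 drops to a single bond, and C4-C9 rises to a double bond. New in the product are a three-membered aziridine ring of N1, C2 and the methylene, and a ketene: C4 now bears double bonds to C9 and O8, and C9 bears its hydroxy group and the aziridine carbon C2, a saturated carbon with a hydroxy group of its own. The two barriers told here count from the minimum at the reactant end of the path; in this class one molecule passes through the saddle point; all at B3LYP-D3(BJ)/def2-SVP in the gas phase, the geometries and harmonic frequencies too. Vibrations keep half a quantum each even at absolute zero: the zero-point energy; its change on the way to the saddle point goes into the barrier. A correction of -2.3 kcal/mol leads from this step's barrier of 82.4 kcal/mol in electronic energy to 80.1 kcal/mol with zero-point energy. Four in five of 165 counted steps of the class show a correction from -2.9 kcal/mol to -1.1 kcal/mol, median -1.8 kcal/mol; this step's correction lies inside that range. On a further step of the class take 1.8 kcal/mol off the electronic barrier and keep a margin of 1.1 kcal/mol: that held in at least four of five counted steps. The rule's answer for this step is 80.6 kcal/mol, the calculated barrier 80.1 kcal/mol; they part by 0.5 kcal/mol: inside the margin.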